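On the ketene `O=[C:8]=[CH:6]F`, the end carbon C6 carries a fluorine atom and one hydrogen and is doubly bonded to the central carbon C8, which is doubly bonded in turn to its own oxygen atom. C8 carries no other group. On the aldehyde `CC[CH:1]=[O:2]`, the carbonyl carbon C1 carries one hydrogen and an ethyl group and is doubly bonded to O2. The ethyl group is attached to C1 through its methylene end, and its methyl group stands one atom away from C1. The reacting atoms are therefore C6 and C8 of the ketene and C1 and O2 of the aldehyde. The fluorine atom sits directly on C6, the ethyl group directly on C1, and the oxygen atom on C8 stands next to the reacting atoms without being one of them. In this step C6-C1 forms between the end carbon of the ketene and the carbonyl carbon of the aldehyde, and C8-O2 forms between the central carbon of the ketene and the carbonyl oxygen of the aldehyde; C6-C8 drops to a single bond, and C1-O2 drops to a single bond. The product `CC[C@H:1]1[O:2][C:8](=O)[C@H:6]1F` is a cyclic ester with a four-membered ring. Its ring runs from C1 to C6, on to C8, on to O2 and back to C1. C8 is now the carbonyl carbon of the ester and keeps its oxygen atom as a double bond outside the ring, while O2 is the ring oxygen. The fluorine atom and its hydrogen remain on C6, which lies between C1 and C8. The ethyl group and its hydrogen remain on C1, which lies between C6 and O2. As drawn, C1 and C6 are both stereocentres, each bearing four different groups. 30 reactions that we have computed ourselves make up a card of this reaction's class: each, as drawn, a [2+2] cycloaddition of a ketene with a carbonyl compound to a beta-lactone, each with a path that joins its two ends; all of them pair a monosubstituted ketene with an aliphatic aldehyde, come from parent structures in which the group on the ketene's end carbon and the group on the aldehyde's carbonyl carbon are varied, and have 7 to 9 non-hydrogen atoms in all. The level is ωB97M-V/def2-TZVP//B3LYP-D3(BJ)/def2-SVP in the gas phase, the energies are electronic, and a barrier counts from the separated molecules. The card's barriers have a median of 18.2 kcal/mol; eight of ten lie between 11.7 kcal/mol and 23.1 kcal/mol. How far such an estimate carries, the members show: left out in turn and given the median of the others, they are missed by 3.0 kcal/mol on the mean; for 50% of them the estimate lies within two kcal/mol. The card's estimate for this reaction, made without it, comes to 18.2 kcal/mol. Computed for this reaction itself, the barrier is 19.1 kcal/mol. Against the card's middle eight tenths this barrier lies inside the span. The estimate came out 0.9 kcal/mol too low, a miss smaller than the card's mean error of 3.0 kcal/mol. At the saddle point, C6-C1 measures 2.32 Å to 2.46 Å in eight of ten of the card's reactions, 2.39 Å by the card's estimate and 2.48 Å in the calculation; C8-O2 measures 1.59 Å to 1.80 Å in eight of ten of the card's reactions, 1.75 Å by the card's estimate and 1.59 Å in the calculation. Judged by how far the bond changes have come, the transition state is central.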